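The bonds to account for in `CCC[C:7]#[N+:1][S-:6].C/[N:2]=[CH:3]/CC(F)(F)F>>CCC[C:7]1=[N:1][S:6][N:2](C)[C@@H:3]1CC(F)(F)F` are C7-C3 and S6-N2, and each of them is new. C3-N2 drops to a single bond. C7-N1, drawn triple on the left, is drawn double on the right. The product is a ring of five atoms: C7, N1, S6, N2 and C3. C7 carries the propyl chain, N2 the methyl group, and C3 a methylene group that bears the trifluoromethyl group.

As drawn, from left to right, this step is a 1,3-dipolar cycloaddition of a nitrile sulfide to an imine. This way round is one of two ways in which these two partners could add; calculation alone does not settle which way such partners take in an experiment.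

A careful reader now asks where any energy for this step comes from. The saddle point and the minima on both sides were optimised at B3LYP-D3(BJ)/def2-SVP, and every other level here is a single point on those geometries. Unless something else is named, an energy here is an electronic energy at B3LYP-D3(BJ)/def2-SVP in the gas phase and a barrier is counted from the separated molecules. What has to be known next? What does a change of basis set do to the barrier of this step? What does a change of functional do to it? And what heights result at each level?

Begin with the basis set alone. In electronic energy in the gas phase, the change from B3LYP-D3(BJ)/def2-SVP to B3LYP-D3(BJ)/6-31G(d)//B3LYP-D3(BJ)/def2-SVP raises the barrier, counted from the separated molecules, by 1.1 kcal/mol. With a second basis set under that functional, in electronic energy in the gas phase, the change from B3LYP-D3(BJ)/def2-SVP to B3LYP-D3(BJ)/def2-TZVP//B3LYP-D3(BJ)/def2-SVP raises the barrier, counted from the separated molecules, by 3.4 kcal/mol. Now let the functional change and the basis set of the geometry stay: in electronic energy in the gas phase, the change from B3LYP-D3(BJ)/def2-SVP to ωB97X-D/def2-SVP//B3LYP-D3(BJ)/def2-SVP raises the barrier, counted from the separated molecules, by 4.2 kcal/mol. Keeping that functional and changing the basis set, in electronic energy in the gas phase, the change from B3LYP-D3(BJ)/def2-SVP to ωB97X-D/def2-TZVP//B3LYP-D3(BJ)/def2-SVP raises the barrier, counted from the separated molecules, by 7.4 kcal/mol. A third functional remains, and in electronic energy in the gas phase, the change from B3LYP-D3(BJ)/def2-SVP to M06-2X/def2-TZVP//B3LYP-D3(BJ)/def2-SVP raises the barrier, counted from the separated molecules, by 7.7 kcal/mol.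

A shift is a difference between two levels. What are the heights themselves? The calculation gives a barrier of 11.1 kcal/mol in electronic energy above the separated molecules at B3LYP-D3(BJ)/def2-SVP in the gas phase. Next, the same saddle point carries a barrier of 12.2 kcal/mol in electronic energy above the separated molecules at B3LYP-D3(BJ)/6-31G(d)//B3LYP-D3(BJ)/def2-SVP in the gas phase. Then comes a barrier of 14.5 kcal/mol in electronic energy above the separated molecules at B3LYP-D3(BJ)/def2-TZVP//B3LYP-D3(BJ)/def2-SVP in the gas phase. The next single point yields a barrier of 15.3 kcal/mol in electronic energy above the separated molecules at ωB97X-D/def2-SVP//B3LYP-D3(BJ)/def2-SVP in the gas phase. After it stands a barrier of 18.5 kcal/mol in electronic energy above the separated molecules at ωB97X-D/def2-TZVP//B3LYP-D3(BJ)/def2-SVP in the gas phase. The list closes with a barrier of 18.8 kcal/mol in electronic energy above the separated molecules at M06-2X/def2-TZVP//B3LYP-D3(BJ)/def2-SVP in the gas phase.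

One question is still open: what does the product side come to, set against the separated molecules? The calculation finds a -27.8 kcal/mol reaction energy in electronic energy between the separate, relaxed molecules of the two sides at B3LYP-D3(BJ)/def2-SVP in the gas phase. Next stands a -26.5 kcal/mol reaction energy in electronic energy between the separate, relaxed molecules of the two sides at B3LYP-D3(BJ)/6-31G(d)//B3LYP-D3(BJ)/def2-SVP in the gas phase. Then comes a -24.7 kcal/mol reaction energy in electronic energy between the separate, relaxed molecules of the two sides at B3LYP-D3(BJ)/def2-TZVP//B3LYP-D3(BJ)/def2-SVP in the gas phase. The following single point yields a -33.7 kcal/mol reaction energy in electronic energy between the separate, relaxed molecules of the two sides at ωB97X-D/def2-SVP//B3LYP-D3(BJ)/def2-SVP in the gas phase. After it stands a -31.3 kcal/mol reaction energy in electronic energy between the separate, relaxed molecules of the two sides at ωB97X-D/def2-TZVP//B3LYP-D3(BJ)/def2-SVP in the gas phase. The series closes with a -30.0 kcal/mol reaction energy in electronic energy between the separate, relaxed molecules of the two sides at M06-2X/def2-TZVP//B3LYP-D3(BJ)/def2-SVP in the gas phase.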